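`C=[C:1]([NH:2][OH:6])[N:9](C)N`

As drawn, the reacting carbon C1 carries a methylene end through its double bond and two nitrogens: N2, which bears the hydroxyl oxygen O6, and N9, which bears a methyl group and an amino group. The reaction is `C=[C:1]([NH:2][OH:6])[N:9](C)N>>C=[C:1]([OH:6])[NH:2][N:9](C)N`. In the structure on the right, O6 sits on C1 and N9 sits on N2, while C1 keeps its methylene end and stays joined to N2. Four bonds are involved: N9-N2 forms and C1-O6 forms; N9-C1 breaks and N2-O6 breaks. At the transition state the reacting atoms form a ring of four atoms.

From these structures one would expect a swap of two groups across the link between C1 and N2, with O6 and N9 migrating in opposite directions. The forecaster pictured both migrating atoms passing through bridged geometries over that link. The forecaster expected the oxygen to move first: C1-O6 should develop while N2-O6 would still be in place, and N9 should begin to slide from C1 to N2 only once the oxygen bridge was established. The forecaster concluded that the path would run in two stages under a single transition state. It judged that trading a carbon-nitrogen and a nitrogen-oxygen bond for a carbon-oxygen and a nitrogen-nitrogen bond would leave the energy roughly even, so the transition state should sit near the middle of the path. The forecaster reasoned that four bonds changing in a doubly bridged transition state would make the passage costly, and that the weakness of the nitrogen-oxygen bond would lower the cost only somewhat.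

For the path itself, what follows is electronic energy at B3LYP-D3(BJ)/def2-SVP in the gas phase wherever nothing else is named, with each barrier counted from the minimum at the reactant end of the path. Bond orders are Wiberg bond orders in the IAO basis.

Around N2, at 23% of the stretch of the path in which the bonds change the electronic energy at B3LYP-D3(BJ)/def2-SVP in the gas phase is 56.3 kcal/mol above the minimum at the reactant end of the path, with N9-N2 at 1.99 Å (bond order 0.20), C1-O6 at 2.29 Å (0.01), N9-C1 at 1.51 Å (0.89), N2-O6 at 1.85 Å (0.72). With C1 and O6 in view, at 53% of that stretch the energy is 94.3 kcal/mol, with N9-N2 at 1.80 Å (bond order 0.55), C1-O6 at 2.05 Å (0.25), N9-C1 at 1.77 Å (0.49), N2-O6 at 2.07 Å (0.29).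

Where does the transition state lie? The transition state comes at 53% of the stretch of the path in which the bonds change. The blind forecast that the transition state would be central holds: judged by how far the bond changes have come at the transition state, 52% on average (under 40% early, over 60% late), the transition state is central; the per cent of the stretch says where it lies on the way, which is another measure.

Do the bonds change together or one after the other? The blind forecast that the path would run in two stages does not hold: along the path the bonds change in one stage. As for the sequence at O6, the forecast that C1-O6 would change before N2-O6 along the path does not hold: along the path N2-O6 changes before C1-O6. N2-O6 is half changed at 39% of the stretch of the path in which the bonds change. C1-O6 is half changed at 66% of that stretch. At C1, along the path C1-O6 lags behind N9-C1.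

How high is the barrier? The calculation finds a barrier in electronic energy above the minimum at the reactant end of the path at ωB97M-V/def2-TZVP//B3LYP-D3(BJ)/def2-SVP in the gas phase that comes to 97.1 kcal/mol. The path's own profile carries a barrier in electronic energy above the minimum at the reactant end of the path at B3LYP-D3(BJ)/def2-SVP in the gas phase that comes to 94.3 kcal/mol. The blind forecast of 50.0 kcal/mol for the barrier in electronic energy above the minimum at the reactant end of the path at B3LYP-D3(BJ)/def2-SVP in the gas phase came out 44.3 kcal/mol too low.

The point at 53% of the stretch of the path in which the bonds change is not the path's end: its energy stands 111.3 kcal/mol above the minimum at the product end of the path. The two ends differ by a reaction energy of -17.0 kcal/mol in electronic energy between the minima at the two ends of the path at B3LYP-D3(BJ)/def2-SVP in the gas phase. At this level the reaction is more downhill than the roughly even trade that the forecaster expected.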